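What does this beta-lactone turn into when one molecule of it becomes two, and which bonds are involved?

Let us read it off the drawing: `C[C:6]1(C)[C:2](=O)[O:3][C@H:9]1C(=O)C(F)(F)F>>C[C:6](C)=[C:2]=O.O=C(C(F)(F)F)[CH:9]=[O:3]`.

The step drawn here, read from left to right, is a [2+2] cycloreversion of a beta-lactone to a ketene and a carbonyl compound.

On the left stands one molecule with a four-membered ring of C6, C2, O3 and C9. Two methyl groups sit on C6. C2 is a carbonyl carbon, and its carbonyl oxygen lies outside the ring. O3 is the ring oxygen, bonded to C2 and C9. C9 is the one stereocentre drawn; it bears a hydrogen and a ketone carbonyl, and that carbonyl carries a trifluoromethyl group.

On the right, two bonds of the ring are gone: C6-C9 breaks and O3-C2 breaks. These two bonds lie opposite each other in the ring. No pair of atoms that was apart on the left is joined on the right. C6-C2 rises to a double bond, and C9-O3 rises to a double bond. One product is dimethylketene, `C[C:6](C)=[C:2]=O`, in which C2 now has double bonds to both C6 and its carbonyl oxygen. The other product is `[O:3]=[CH:9]C(=O)C(F)(F)F`, in which C9 has become an aldehyde carbon beside the trifluoromethyl ketone, and the stereocentre is gone.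

Throughout this class one molecule becomes two; both reaction energies are taken between the separate, relaxed molecules of the two sides, the reactant side's energy being taken off the product side's; the geometries, the harmonic frequencies and the energies all come from one level, B3LYP-D3(BJ)/def2-SVP in the gas phase; free energies are for ideal gases at 298.15 K, each species at 1 atm. In electronic energy the reaction energy is 40.4 kcal/mol, in free energy 22.6 kcal/mol: this step's correction comes to -17.8 kcal/mol. The entropy term alone comes to -14.6 kcal/mol: two molecules move and turn freely where one did, and what was vibration is now free motion; zero-point energy and thermal enthalpy make up the other -3.2 kcal/mol of the correction. Whatever the class, over 8,144 computed steps in which one molecule becomes two, the largest with 24 non-hydrogen atoms, the correction has a median of -15.1 kcal/mol, and four in five lie between -17.1 kcal/mol and -13.3 kcal/mol; so a step of no known class is estimated by its electronic reaction energy less 15.1 kcal/mol, with 2.0 kcal/mol as the margin. That margin comes from the steps counted, most of which lose a small molecule, and does not hold for every class: many steps that split a molecule take off about 18 kcal/mol. Counting this class alone, 167 steps give a median correction of -17.5 kcal/mol, four in five between -18.4 kcal/mol and -16.9 kcal/mol; this step's own correction lies inside that range. To estimate the reaction energy in free energy of a further step of this class, take 17.5 kcal/mol off its electronic reaction energy and allow 0.9 kcal/mol (how far that range reaches from its median); a margin here is on the correction alone, not on the reaction energy's own accuracy. Worked on this step, the rule by the count of molecules gives 25.3 kcal/mol; computed: 22.6 kcal/mol; 2.7 kcal/mol apart, outside the count's margin of 2.0 kcal/mol. The class's rule yields 40.4 kcal/mol less 17.5 kcal/mol, that is 22.9 kcal/mol, and leaves 0.3 kcal/mol to the computed 22.6 kcal/mol: inside the class's margin of 0.9 kcal/mol; on this step the class's rule is the closer of the two.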